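`C[B:2](C)[CH2:6]/[CH:5]=[CH:4]\c1ccc(C#N)cc1`

Student: How far does the barrier of this step differ from one level of theory to the next?

Tutor: Let us begin with what sits on the reacting atoms. Boron B2 carries two methyl groups and is bonded to the methylene carbon C6. C6 is joined to C5, C5 is double-bonded to C4, and C4 bears a phenyl ring with a cyano group in the para position. The reaction as drawn is `C[B:2](C)[CH2:6]/[CH:5]=[CH:4]\c1ccc(C#N)cc1>>C[B:2](C)[C@@H:4](c1ccc(C#N)cc1)[CH:5]=[CH2:6]`. As drawn, from left to right, this step is a 1,3-borotropic shift of an allylboron compound.

Reading across the arrow, B2-C4 forms and B2-C6 breaks. C5-C4 drops to a single bond, and C6-C5 rises to a double bond. On the right, C4 holds boron, the ring and a vinyl group made of C5 and C6.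

The saddle point and the minima on both sides were optimised at B3LYP-D3(BJ)/def2-SVP, and every other level here is a single point on those geometries. Two questions are open. How high is the saddle point at the geometry's own level, and what do the other levels give for the same structures?

Now for the first question. What follows is electronic energy at B3LYP-D3(BJ)/def2-SVP in the gas phase wherever nothing else is named, with each barrier counted from the reactant at its lowest located minimum. For the step itself, the calculation gives a barrier of 16.7 kcal/mol in electronic energy above the reactant at its lowest located minimum at B3LYP-D3(BJ)/def2-SVP in the gas phase. Beside that barrier stands a reaction energy in electronic energy between the separate, relaxed molecules of the two sides at B3LYP-D3(BJ)/def2-SVP in the gas phase that comes to 4.3 kcal/mol.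

The first single point yields a barrier of 18.6 kcal/mol in electronic energy above the reactant at its lowest located minimum at B3LYP/6-31G(d)//B3LYP-D3(BJ)/def2-SVP in the gas phase. The two sides of the reaction are separated by a reaction energy in electronic energy between the separate, relaxed molecules of the two sides at B3LYP/6-31G(d)//B3LYP-D3(BJ)/def2-SVP in the gas phase that comes to 5.6 kcal/mol. In electronic energy in the gas phase, the change from B3LYP-D3(BJ)/def2-SVP to B3LYP/6-31G(d)//B3LYP-D3(BJ)/def2-SVP raises the barrier, counted from the reactant at its lowest located minimum, by 1.9 kcal/mol.

What does the next single point give? Here the step has a barrier of 11.2 kcal/mol in electronic energy above the reactant at its lowest located minimum at PBE0-D3(BJ)/def2-SVP//B3LYP-D3(BJ)/def2-SVP in the gas phase. For the two sides, we now read a reaction energy in electronic energy between the separate, relaxed molecules of the two sides at PBE0-D3(BJ)/def2-SVP//B3LYP-D3(BJ)/def2-SVP in the gas phase that comes to 4.4 kcal/mol. In electronic energy in the gas phase, the change from B3LYP-D3(BJ)/def2-SVP to PBE0-D3(BJ)/def2-SVP//B3LYP-D3(BJ)/def2-SVP lowers the barrier, counted from the reactant at its lowest located minimum, by 5.5 kcal/mol.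

The last single point comes out as a barrier of 13.8 kcal/mol in electronic energy above the reactant at its lowest located minimum at ωB97M-V/def2-TZVP//B3LYP-D3(BJ)/def2-SVP in the gas phase. Across the arrow, the calculation has a reaction energy in electronic energy between the separate, relaxed molecules of the two sides at ωB97M-V/def2-TZVP//B3LYP-D3(BJ)/def2-SVP in the gas phase that comes to 3.0 kcal/mol. In electronic energy in the gas phase, the change from B3LYP-D3(BJ)/def2-SVP to ωB97M-V/def2-TZVP//B3LYP-D3(BJ)/def2-SVP lowers the barrier, counted from the reactant at its lowest located minimum, by 2.9 kcal/mol.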